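`[CH2:7]=[N+:8]=[N-:9].FC(F)(F)[C:5]#[N:1]`

What does swapping one hydrogen on C7 for a methyl group do to this ring closure? Hydrogen member, as drawn: `[CH2:7]=[N+:8]=[N-:9].FC(F)(F)[C:5]#[N:1]>>FC(F)(F)[C:5]1=[N:1][N:9]=[N:8][CH2:7]1`. The methyl member starts from `C[CH:7]=[N+:8]=[N-:9]` and has the same partner, `[N:1]#[C:5]C(F)(F)F`. Reading the drawing: two bonds form, C7-C5 and N9-N1. C7-N8 drops to a single bond, and C5-N1 drops to a double bond. The trifluoromethyl group stays on C5 in both members.

The one change sits directly on C7, an atom that picks up a new bond. N9 lies two bonds away from C7, at the other end of the three-atom chain. Open points for my notes: does the barrier move, and in which direction? Does the new bond at C7 look different at the transition state? Does the new bond at N9? Where does each member end up?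

Barrier now, and the conventions with it: the level is ωB97M-V/def2-TZVP//B3LYP-D3(BJ)/def2-SVP in the gas phase and the energies are given in electronic energy, unless something else is named; a barrier is counted from the separated molecules. From the hydrogen member to the methyl member the barrier in electronic energy above the separated molecules at ωB97M-V/def2-TZVP//B3LYP-D3(BJ)/def2-SVP in the gas phase goes down by 2.2 kcal/mol, from 10.4 kcal/mol to 8.2 kcal/mol.

On to the transition states, one bond at a time. The methyl group stands on C7. The next bond to ask about is C7-C5. How long is it in each optimised structure? The calculation has it this way: C7-C5 at the transition state of the hydrogen member, 1.99 Å, is shorter than that bond at the transition state of the methyl member, 2.04 Å.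

Then the other new bond, at the far end of the chain. The two saddle points have N9-N1 measuring 2.45 Å at the transition state of the hydrogen member and N9-N1 measuring 2.42 Å at the transition state of the methyl member.

Lengths alone leave open how far each bond has come in its change, so I need a definition here: by bond order is meant the Wiberg bond order in the IAO basis, at B3LYP-D3(BJ)/def2-SVP. On those shares, the two members are about the same in the share of its change in bond order that C7-C5 has made and the share of its change in bond order that N9-N1 has made, all at the transition state. As for the place on the path, the transition state is early in both members.

Where does the step end? The hydrogen member closes to `FC(F)(F)C1=NN=NC1`, the methyl member to `C[C@H]1N=NN=C1C(F)(F)F`, each with a ring of five atoms as drawn. Comparing the two ends, the reaction energy in electronic energy between the separate, relaxed molecules of the two sides at ωB97M-V/def2-TZVP//B3LYP-D3(BJ)/def2-SVP in the gas phase for the methyl member, -25.6 kcal/mol, is lower than that for the hydrogen member, -22.9 kcal/mol.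

Last check: how far does the barrier difference hang on the method? With the method of the geometries, the barrier in electronic energy above the separated molecules at B3LYP-D3(BJ)/def2-SVP in the gas phase for the hydrogen member, 7.3 kcal/mol, is higher than that for the methyl member, 4.7 kcal/mol.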